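The step is drawn as `[CH:2]#[N+:6][O-:5].O=C1C=C(F)C(=O)[CH:7]=[CH:8]1>>O=C1C=C(F)C(=O)[C@@H:7]2[O:5][N:6]=[CH:2][C@H:8]12`. On the left, C2 carries one hydrogen atom besides its triple bond to N6, and N6 bears O5, with the formal positive charge on N6 and the formal negative charge on O5. Also on the left stands a ring of six atoms in which C7 and C8 share a double bond and carry one hydrogen atom each. Each of the two is bonded to a carbonyl carbon, and the fluorine stands on the other ring double bond, on the carbon next to the carbonyl group attached to C7. As drawn, from left to right, this step is a 1,3-dipolar cycloaddition of a nitrile oxide to an alkene. C2-C8 and O5-C7 form, C8-C7 drops to a single bond, C2-N6 drops to a double bond, and a ring of five atoms closes through C2, N6, O5, C7 and C8.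

The forecaster reasoned that the neighbouring carbonyl groups and the fluorine would make this double bond strongly electron-poor. It argued that a dipole with only hydrogen on C2 would match such a partner well. From this pairing one would expect an easy addition. The forecaster reasoned that exchanging pi bonds for new sigma bonds would be strongly exothermic. It expected the lost ring conjugation and the fused frame to cost a part of that gain.

For the energies, what follows is electronic energy at ωB97M-V/def2-TZVP on geometries from B3LYP-D3(BJ)/def2-SVP in the gas phase, with each barrier counted from the separated molecules, wherever nothing else is named. The calculation finds a barrier of 10.9 kcal/mol at ωB97M-V/def2-TZVP//B3LYP-D3(BJ)/def2-SVP in the gas phase, in electronic energy, above the separated molecules for this addition. The blind forecast of 11.0 kcal/mol for the barrier in electronic energy above the separated molecules at ωB97M-V/def2-TZVP//B3LYP-D3(BJ)/def2-SVP in the gas phase lies 0.1 kcal/mol over the calculated value and counts as a hit.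

A second starting point is the complex that the two molecules form at the reactant end of the path. Counted from there, the same saddle point carries a barrier of 16.2 kcal/mol at ωB97M-V/def2-TZVP//B3LYP-D3(BJ)/def2-SVP in the gas phase, in electronic energy, above the complex of the two partners. The two zeros can also be compared at the level of the geometries. Counted from the complex of the two partners the barrier in electronic energy at B3LYP-D3(BJ)/def2-SVP in the gas phase is 6.8 kcal/mol higher than counted from the separated molecules. Keep basis-set superposition in mind: with a double-zeta basis, partners that sit close use each other's basis functions, so the complex and the saddle point both come out a few kcal/mol too low relative to the separated molecules.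

The second choice is the level of theory, with the structures left untouched. Side by side, with the saddle point and the minima on both sides kept as optimised at B3LYP-D3(BJ)/def2-SVP, the barrier in electronic energy above the separated molecules in the gas phase comes to 6.4 kcal/mol at B3LYP-D3(BJ)/def2-SVP, 11.3 kcal/mol at M06-2X/6-311+G(d,p), 11.1 kcal/mol at ωB97X-D/6-311+G(d,p), 9.9 kcal/mol at ωB97X-D/def2-SVP and 10.9 kcal/mol at ωB97M-V/def2-TZVP. From B3LYP-D3(BJ)/def2-SVP to M06-2X/6-311+G(d,p)//B3LYP-D3(BJ)/def2-SVP the barrier, counted from the separated molecules, rises by 4.9 kcal/mol; both barriers are in electronic energy in the gas phase. In the same comparison, from B3LYP-D3(BJ)/def2-SVP to ωB97X-D/6-311+G(d,p)//B3LYP-D3(BJ)/def2-SVP the barrier, counted from the separated molecules, rises by 4.7 kcal/mol; both barriers are in electronic energy in the gas phase. Finally, from B3LYP-D3(BJ)/def2-SVP to ωB97X-D/def2-SVP//B3LYP-D3(BJ)/def2-SVP the barrier, counted from the separated molecules, rises by 3.5 kcal/mol; both barriers are in electronic energy in the gas phase.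

What remains is where the step leads. The step carries a -40.8 kcal/mol reaction energy at ωB97M-V/def2-TZVP//B3LYP-D3(BJ)/def2-SVP in the gas phase, in electronic energy, between the separate, relaxed molecules of the two sides. The blind forecast of -38.0 kcal/mol for the reaction energy in electronic energy between the separate, relaxed molecules of the two sides at ωB97M-V/def2-TZVP//B3LYP-D3(BJ)/def2-SVP in the gas phase lies 2.8 kcal/mol over the calculated value. The path has a -35.5 kcal/mol reaction energy at ωB97M-V/def2-TZVP//B3LYP-D3(BJ)/def2-SVP in the gas phase, in electronic energy, between the minima at the two ends of the path. The same path shows a -26.7 kcal/mol reaction energy at B3LYP-D3(BJ)/def2-SVP in the gas phase, in electronic energy, between the minima at the two ends of the path.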